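What happens to the atoms in this step, and how high is its barrier?

Start with the groups at the reacting atoms, as the reaction draws them: `C/[C:5](=[CH:4]/[C:7](C(F)(F)F)=[O:8])[O:6][C:3](=O)c1cccnc1>>C[C:5](/[CH:4]=[C:7](/C(F)(F)F)[O:8][C:3](=O)c1cccnc1)=[O:6]`. As drawn, from left to right, this step is a 1,5-shift of an acyl group between the two oxygens of an enol ester of a 1,3-dicarbonyl compound.

In the reactant, C3 is the carbon of the acyl group. It carries an unlabelled carbonyl oxygen, a pyridine ring and a single bond to O6. The ring has six atoms, and its nitrogen stands one ring carbon away from the ring carbon that holds C3. O6 links C3 to C5 and is the ester oxygen. C5 carries a methyl group and a double bond to C4. C4 carries one hydrogen and lies between C5 and C7. C7 carries the trifluoromethyl group and a double bond to O8, and O8 has no other partner. Three carbons, C5, C4 and C7, therefore connect the two oxygens, and the acyl group stands on one end of that chain.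

Now take the bonds one at a time. O8-C3 forms and O6-C3 breaks, and the acyl group keeps its carbonyl oxygen and its pyridine ring. Along the chain, C5-O6 rises to a double bond and C4-C5 drops to a single bond. C7-C4 rises to a double bond and O8-C7 drops to a single bond. C4 keeps its hydrogen, and the methyl and trifluoromethyl groups stay on their carbons. In the product, `C[C:5](=[O:6])/[CH:4]=[C:7](\[O:8][C:3](=O)c1cccnc1)C(F)(F)F`, C5 now bears a ketone oxygen, and O8 is the new ester oxygen on C7.

Both barriers are electronic energies in the gas phase, counted from the reactant at its lowest located minimum, on geometries from B3LYP-D3(BJ)/def2-SVP. This step's barrier is 15.7 kcal/mol at B3LYP-D3(BJ)/def2-SVP and 17.9 kcal/mol at ωB97M-V/def2-TZVP: it moves by +2.2 kcal/mol. Its class, 160 steps computed alike, has a median of +1.8 kcal/mol for that change, with eight of ten from +1.0 kcal/mol to +2.9 kcal/mol: this step lies inside that span. What to allow for on a next step of this class computed alike: 1.1 kcal/mol around the barrier at B3LYP-D3(BJ)/def2-SVP with the class's median added, as in eight of ten or more of these steps. For this step the sum is 17.5 kcal/mol and the barrier at ωB97M-V/def2-TZVP 17.9 kcal/mol: 0.4 kcal/mol apart, within the allowance.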